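On the left of `COC[CH2:4][OH:5].C1CC([N:8]=[CH2:6])C1>>COC[CH:4]=[O:5].C1CC([NH:8][CH3:6])C1`, the alcohol `COC[CH2:4][OH:5]` has C4 bearing the hydroxyl oxygen O5 with its hydrogen H5, the hydrogen H4 and a methoxymethyl group. In the imine `C1CC([N:8]=[CH2:6])C1`, C6 is a methylene end joined by a double bond to N8, and N8 bears a cyclobutyl group. Comparing the two sides of the drawing, H5 ends on N8 and H4 ends on C6. The H5-N8 and H4-C6 bonds form, while the O5-H5 and H4-C4 bonds break. C4-O5 rises to a double bond, and C6-N8 drops to a single bond. The step drawn here, read from left to right, is an uncatalysed transfer of two hydrogens from an alcohol to an imine.

The forecaster pictured H5 moving to N8 as a proton and H4 moving to C6 as a hydride in one concerted event. It thought the ether oxygen one carbon away from C4 would do nothing to help release a hydride. The forecaster expected the unsubstituted C6 to receive a hydride readily. The forecaster reasoned that the barrier should carry the price of moving two hydrogens in one constrained cyclic transition state. It also reasoned that no catalyst would be there to polarize either partner. The forecaster judged that saturating the carbon-nitrogen double bond should release more energy than oxidizing the alcohol would demand. The forecaster expected that gap to widen for an imine left unsubstituted at carbon. It concluded that the step should run downhill.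

On the energy scale, what follows is electronic energy at ωB97M-V/def2-TZVP on geometries from B3LYP-D3(BJ)/def2-SVP in the gas phase, with each barrier counted from the separated molecules, wherever nothing else is named. The calculation finds a 30.3 kcal/mol barrier above the separated molecules, in electronic energy at ωB97M-V/def2-TZVP//B3LYP-D3(BJ)/def2-SVP in the gas phase. The blind forecast of 37.0 kcal/mol for the barrier in electronic energy above the separated molecules at ωB97M-V/def2-TZVP//B3LYP-D3(BJ)/def2-SVP in the gas phase lies 6.7 kcal/mol over the calculated value.

The vibrational ladder starts with a 28.3 kcal/mol barrier above the separated molecules, in electronic energy with zero-point energy at ωB97M-V/def2-TZVP//B3LYP-D3(BJ)/def2-SVP in the gas phase. Its next rung is a 27.7 kcal/mol barrier above the separated molecules, in enthalpy at ωB97M-V/def2-TZVP//B3LYP-D3(BJ)/def2-SVP in the gas phase. The free energy of activation is the difference in Gibbs free energy between the transition state and its starting point, and it is the quantity that enters the rate constant of transition-state theory. For this step the climb is a 40.5 kcal/mol barrier above the separated molecules, in free energy (harmonic, 1 atm) at ωB97M-V/def2-TZVP//B3LYP-D3(BJ)/def2-SVP in the gas phase. A separate treatment of the low modes gives a 41.5 kcal/mol barrier above the separated molecules, in free energy (low modes after Grimme, 1 atm) at ωB97M-V/def2-TZVP//B3LYP-D3(BJ)/def2-SVP in the gas phase. A change of standard state gives a 38.6 kcal/mol barrier above the separated molecules, in free energy (harmonic, 1 M) at ωB97M-V/def2-TZVP//B3LYP-D3(BJ)/def2-SVP in the gas phase. Both changes at once give a 39.6 kcal/mol barrier above the separated molecules, in free energy (low modes after Grimme, 1 M) at ωB97M-V/def2-TZVP//B3LYP-D3(BJ)/def2-SVP in the gas phase.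

The count can also start from the complex that the two molecules form. From there the climb is a 36.5 kcal/mol barrier above the complex of the two partners, in electronic energy at ωB97M-V/def2-TZVP//B3LYP-D3(BJ)/def2-SVP in the gas phase. The same saddle point also shows a 36.3 kcal/mol barrier above the complex of the two partners, in free energy (harmonic, 1 atm) at ωB97M-V/def2-TZVP//B3LYP-D3(BJ)/def2-SVP in the gas phase. The gap between the two zeros comes next. Counted from the complex of the two partners the barrier in electronic energy at B3LYP-D3(BJ)/def2-SVP in the gas phase is 10.4 kcal/mol higher than counted from the separated molecules. Keep basis-set superposition in mind: with a double-zeta basis, partners that sit close use each other's basis functions, so the complex and the saddle point both come out a few kcal/mol too low relative to the separated molecules.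

Now the end of the step. The two sides differ by a reaction energy of -3.6 kcal/mol between the separate, relaxed molecules of the two sides, in electronic energy at ωB97M-V/def2-TZVP//B3LYP-D3(BJ)/def2-SVP in the gas phase. The blind forecast of -6.0 kcal/mol for the reaction energy in electronic energy between the separate, relaxed molecules of the two sides at ωB97M-V/def2-TZVP//B3LYP-D3(BJ)/def2-SVP in the gas phase lies 2.4 kcal/mol under the calculated value. The path has a reaction energy of -2.0 kcal/mol between the minima at the two ends of the path, in electronic energy at ωB97M-V/def2-TZVP//B3LYP-D3(BJ)/def2-SVP in the gas phase. The geometry method gives a reaction energy of -1.5 kcal/mol between the minima at the two ends of the path, in electronic energy at B3LYP-D3(BJ)/def2-SVP in the gas phase.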